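Both reactants, `C[C:9]1=[C:5]([Si](C)(C)C)[C:8](=O)[C:6](=[O:3])[N:7]1C` and `CCOC(=O)[C:5]1=[C:9](C)[N:7](C)[C:6](=[O:3])[C:8]1=[O:2]`, are five-membered rings of C5, C9, N7, C6 and C8. C9 and N7 each carry a methyl group, a double bond joins C5 and C9, and C6 and C8 are carbonyl carbons. In the step `C[Si](C)(C)[C:5]1=[C:9](C)[N:7](C)[C:6](=[O:3])[C:8]1=O>>C[Si](C)(C)[C:5](/[C:9](C)=[N:7]/C)=[C:8]=O.[C-:6]#[O+:3]`, N7-C6 and C6-C8 break, C6 departs with O3 as carbon monoxide, and an open chain remains with a ketene at C8 and an imine between C9 and N7. The two members differ in one group, the one on C5: one has trimethylsilyl there, the other ethoxycarbonyl. C5 belongs to neither breaking bond. It is bonded to C8, which loses its bond to C6, and to C9, which is bonded to N7, the other atom that loses its bond to C6.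

From these structures the forecaster reasoned that the ester group would conjugate with the push-pull system of the ring and would stabilise the reactant. The forecaster reasoned that this stabilisation would be largely lost at the transition state, and that an ester on the alpha carbon of a developing ketene would pull density from an electron-poor cumulene. The trimethylsilyl group was expected to offer the closed ring no strong conjugation. The forecaster argued that silicon would donate into the electron-poor cumulene, and that the transition state would gain relative stabilisation from it. The forecaster expected the trimethylsilyl member to have the lower barrier and guessed the size of the gap as well.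

The level is ωB97M-V/def2-TZVP//B3LYP-D3(BJ)/def2-SVP in the gas phase and the energies are given in electronic energy, unless something else is named; a barrier is counted from the reactant at its lowest located minimum. The blind forecast that the trimethylsilyl member would have the lower barrier holds: the barrier in electronic energy above the reactant at its lowest located minimum at ωB97M-V/def2-TZVP//B3LYP-D3(BJ)/def2-SVP in the gas phase for the ethoxycarbonyl member, 45.1 kcal/mol, is higher than that for the trimethylsilyl member, 44.0 kcal/mol. On the size of the gap, the blind forecast of 3.0 kcal/mol for the gap by which the trimethylsilyl member would lie below the other, both barriers taken in electronic energy above the reactant at its lowest located minimum at ωB97M-V/def2-TZVP//B3LYP-D3(BJ)/def2-SVP in the gas phase, came out 1.9 kcal/mol too large, which counts as a hit. From one member to the other, the barrier in electronic energy above the reactant at its lowest located minimum at ωB97M-V/def2-TZVP//B3LYP-D3(BJ)/def2-SVP in the gas phase of the trimethylsilyl member lies 1.1 kcal/mol below that of the ethoxycarbonyl member.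

The transition state of each member comes next, bond by bond. The bond orders are of Wiberg's kind, in the IAO basis and the charges are IAO charges, at B3LYP-D3(BJ)/def2-SVP. C8 is the ring atom bonded to C5, and the bond to ask about next is C6-C8. C6-C8 at the transition state of the trimethylsilyl member, 2.30 Å, is shorter than that bond at the transition state of the ethoxycarbonyl member, 2.34 Å. The other bond that breaks is N7-C6, between C6 and the ring nitrogen. N7-C6 at the transition state of the trimethylsilyl member, 2.01 Å, is shorter than that bond at the transition state of the ethoxycarbonyl member, 2.09 Å. For the position along the path, the transition state is late in both members. At the end of the step stand the open chain and carbon monoxide, and the reaction energy in electronic energy between the separate, relaxed molecules of the two sides at ωB97M-V/def2-TZVP//B3LYP-D3(BJ)/def2-SVP in the gas phase for the trimethylsilyl member, 25.3 kcal/mol, is lower than that for the ethoxycarbonyl member, 31.4 kcal/mol.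

For the two atoms joined by N7-C6, the two members are about the same in the charge on N7 and the charge on C6, all at the transition state. C8 becomes the central carbon of the ketene. The charge on C8 at the transition state of the ethoxycarbonyl member, 0.48 e, is more positive than that at the transition state of the trimethylsilyl member, 0.44 e. Does the charge on C8 at the transition state go along with the barrier in this pair? In this pair the lower barrier in electronic energy above the reactant at its lowest located minimum at ωB97M-V/def2-TZVP//B3LYP-D3(BJ)/def2-SVP in the gas phase goes with the less positive charge on C8 at the transition state.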